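Notes to self on one proton step, drawn with labels: `c1(C(=O)O)cc(C2CC2)c2c(c(c(F)cn2c1=O)N1C[C@@H]([C@@H](C2CC2)C1)[NH2+:1][C@:9](OC(C)(C)C)(Oc1ccccc1)[O-:5])C.[O:2]=[c:6]1cccc[nH:11]1>>c1ccc(O[C@:9]([OH:5])([NH:1][C@@H]2[C@@H](C3CC3)CN(c3c(C)c4c(cc(C(=O)O)c(n4cc3F)=O)C3CC3)C2)OC(C)(C)C)cc1.[OH:2][c:6]1cccc[n:11]1`

First thought on seeing these structures: the forecaster reasoned that the charge-separated adduct would lie very high in energy in the gas phase. It reasoned that O5 would be an extremely strong base and that N1 would be a strong acid next to it. Neutralising those charges should release a great deal of energy, so the barrier should be small. The forecaster judged the ring of the relay roomy enough for near-linear proton transfers. It assumed that the tert-butoxy and phenoxy groups on C9 would interfere very little. It reasoned that zero-point loss in the two moving protons would trim the electronic barrier further. It thought that free-energy corrections would change little.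

For the shape of the transition state, the forecaster pictured an ion-pair-like structure with pyridonate character. It expected O5 to pull on H11 first as the strongest base present. N11-H11 should be stretched at the saddle point, with H11 past the middle of its transfer. The developing pyridonate should become a strong base at O2 and should draw H1 off N1. The forecaster expected H1 to be moving at that point, with H1-O2 still long.

As drawn, the step is a proton relay by way of 2-pyridone that turns a zwitterionic tetrahedral adduct into the neutral form.

What the drawing gives: O5-H11 and H1-O2 form, while N1-H1 and N11-H11 break. In the reactants N1 carries a positive charge, O5 a negative one, and H11 sits on N11. In the products both formal charges are gone, the former H11 sits on O5 and the former H1 sits on O2.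

The source of the coordinates and energies is OrbMol v2 (a neural network potential).

The zero is the starting minimum, in gas-phase free energy (298 K, 1 atm, Grimme's treatment of low modes); in that minimum the molecules lie together as a single complex.

Energies next. Between the two sides the computation returns a reaction energy of -2.8 kcal/mol, between the path's two minima, the products lying together as one complex.

The step itself needs a 1.2 kcal/mol barrier. The start is one located arrangement of the partners, in one conformer, which need not be the lowest.

The blind guess of 3.5 kcal/mol for the barrier lay 2.3 kcal/mol too high.

Now the saddle point, bond by bond. Wiberg bond orders were computed with GFN2-xTB.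

The two breaking bonds show a bond order of 0.39 for N1-H1 in the transition state and a bond order of 0.63 for N11-H11.

The two forming bonds show a bond order of 0.25 for O5-H11 and a bond order of 0.48 for H1-O2. The guess that H11 would move first did not hold: H1 leads, and H11 is still short of the middle of its transfer.

The carbon-oxygen bonds of the relay come out with a bond order of 1.19 for C9-O5 and a bond order of 1.31 for O2-C6.

Lengths for H11: the reactant has N11-H11 at 1.04 Å at the start of the path, and the optimised saddle point has N11-H11 measuring 1.13 Å at the transition state.

The forecast of 1.35 Å for N11-H11 ended up 0.22 Å too long.

On the oxygen side of H11, the saddle point shows an O5-H11 separation of 1.40 Å at the transition state, and the product shows O5-H11 of length 1.00 Å in the path's last minimum.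

Lengths for H1: the reactant has an N1-H1 length of 1.06 Å at the reactant end, and the saddle point has N1-H1 at 1.34 Å in the transition structure.

On the oxygen side of H1, the product has H1-O2 at 1.00 Å at the path's end, and the saddle point has H1-O2 at 1.18 Å at the transition state.

The guess of 1.45 Å for H1-O2 lay 0.27 Å too long. The potential mimics ωB97M-V in def2-TZVPD. To match DFT on like steps, the energy of the saddle point was lowered by three tenths of a kcal/mol.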